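Which bonds change when `CO[C@@]1(C)C[C@:7]2(C)[N:6]=[CH:2][C@H:3]1[N:8]=[N:9]2>>CO[C@@]1(C)C[C:7](C)=[N:6][CH:2]=[CH:3]1.[N:8]#[N:9]` runs, and how high is the barrier of this step?

Two bonds have to break, C7-N9 and N8-C3, and no pair of atoms apart in the reactant becomes bonded. Four bonds already present change their order: N9-N8 rises to a triple bond, C7-N6 rises to a double bond, C3-C2 rises to a double bond, and C2-N6 drops to a single bond.

The reactant is a bicyclic cage. C7 and C3 are its bridgeheads, and three bridges of two atoms each join them. One bridge is the nitrogen pair N9 and N8, joined by a double bond, with N9 on C7 and N8 on C3. Another is N6 and C2, also joined by a double bond, with N6 on C7 and C2 on C3. The third is all carbon: a methylene group on C7, then a quaternary carbon on C3 that bears a methyl group and a methoxy group. C7 bears a methyl group as well. Any two bridges make a six-membered ring.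

The nitrogen bridge is the part that leaves. When C7-N9 and N8-C3 break, C7 keeps its methyl group, the methylene group and N6, and C3 keeps its hydrogen, C2 and the quaternary carbon. The bond count balances over the six atoms of the ring that contains both double bonds: the reactant has two pi bonds there, and the products have four, two in `N#N` and one each between C7 and N6 and between C3 and C2. The two sigma bonds that break are repaid by the two extra pi bonds. What stays behind is `CO[C@]1(C)[CH:3]=[CH:2][N:6]=[C:7](C)C1`, a single six-membered ring of C7, N6, C2, C3, the quaternary carbon and the methylene group. Its two double bonds are separated by the single bond between N6 and C2. The quaternary carbon keeps all four of its neighbours. No atom bears a formal charge in any of the three structures.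

Energies are electronic, at B3LYP-D3(BJ)/def2-SVP; the barrier is counted from the minimum at the reactant end of the path; each number in a solvent rests on single points at the gas-phase geometries and is set against the gas phase; 0.5 kcal/mol or less counts as about the same. For this step the calculation finds a barrier of 6.8 kcal/mol in the gas phase. With the conductor-like model, acetonitrile raises the barrier by 1.8 kcal/mol; toluene raises it by 1.0 kcal/mol. With SMD, acetonitrile raises the barrier by 2.2 kcal/mol; toluene raises it by 0.9 kcal/mol. The conductor-like model and SMD lie within 0.5 kcal/mol of each other in the barrier, for each solvent. Charges are IAO charges. As drawn, the labelled atoms are the ring carbons C2, C3 and C7, the ring nitrogen N6 and the nitrogen pair N8 and N9; at them C7-N9 and N8-C3 break, C7-N6 and C3-C2 rise to double bonds, N9-N8 rises to a triple bond, and C2-N6 drops to a single bond. Signs aside, the labelled atoms bear about as much charge at the transition state as at the reactant end of the path: within 0.10 e. In every 100 of the 8,461 steps computed alike whose labelled atoms bear about as much charge, signs aside, at the transition state, within 0.10 e, acetonitrile in the conductor-like model lowers the barrier in 54, raises it in 13 and leaves it about the same in 33: this step belongs to the 13 with the higher barrier; in SMD acetonitrile raises this step's barrier.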